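The structure is `C1=C([C@@H](CC1)NC(Nc1c(O)c(S(=O)(=O)[C:2](C)([CH:1]2[CH2:6][CH2:7][O:4][CH2:5][CH2:3]2)C)c(cc1)Cl)=O)C`. At one end lies a five-membered carbocycle with one ring double bond and a methyl group on an alkene carbon; the neighbouring ring carbon, a stereocentre, carries a nitrogen of a urea. The other urea nitrogen is bonded to a benzene ring, which carries in turn a hydroxyl group, a sulfonyl group and a chlorine atom on the next three carbons. The sulfur atom is bonded to C2, a carbon with two methyl groups, and C2 is bonded to C1 of a six-membered ring. Behind energies and structures stands a neural network potential, OrbMol v2. That ring runs C1-C3-C5-O4-C7-C6 and back to C1, with O4 as its sole heteroatom and C1 as its sole substituted atom. What happens here is a tetrahydropyran ring passing out of its chair. The whole sulfonyl side chain hangs from C1 and travels with that atom while C3, C5, C6 and C7 carry hydrogen atoms alone. The drawing leaves four questions open. Where does C2 stand on C1 at the start? Which shapes does the ring take at the two minima? How far does the pucker of the ring change along the path? What is the barrier? C2 on C1 is equatorial in the starting chair. A chair stands at the start and a twist-boat at the end. The total pucker of the ring is 0.59 Å in the chair, 0.61 Å at the top of the barrier and 0.81 Å in the twist-boat. Barriers count from the starting form, as gas-phase electronic energy, except where stated. The path crosses a saddle point 9.5 kcal/mol above the start in electronic energy and carries a free energy barrier of 9.4 kcal/mol at 298 K (low modes treated after Grimme). The path was traced from a single starting conformer. The step ends 4.2 kcal/mol above its start in electronic energy. The potential imitates ωB97M-V in def2-TZVPD. In free energy at 298 K the end lies at 4.3 kcal/mol against the start. The other chair lies beyond this step and was not calculated. The step also carries a return barrier of 5.3 kcal/mol in electronic energy.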